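The forecaster could see the two drawn molecules, the ring they make and the list of bonds that change. It could see no energy, no distance and no orbital from any calculation. Partner A is `[CH2-:8][N+:9]#[C:5]CC`, which bears C5, C8 and N9, and partner B is `[CH:3]#[C:1]C(F)(F)F`, which bears C1 and C3. In partner A the methylene carbon C8 carries the formal negative charge, N9 the positive one, and C5 bears the ethyl group. In partner B the trifluoromethyl group stands on C1, and C3 is the terminal carbon with its hydrogen. The whole change reads `CC[C:5]#[N+:9][CH2-:8].FC(F)(F)[C:1]#[CH:3]>>CC[C:5]1=[N:9][CH2:8][C:1](C(F)(F)F)=[CH:3]1`. The new bonds C5-C3 and C8-C1 form, and the product `CCC1=NCC(C(F)(F)F)=C1` is a five-membered ring.

The forecaster reasoned that the filled orbital of the three-atom unit lies high. It thought that the trifluoromethyl group makes the alkyne hungry for electrons. The main interaction was expected to run from that filled orbital into the empty orbital of the alkyne, so the forecaster expected an easy climb from the complex of the two molecules. The ethyl group on C5 was expected to change nothing of weight. On the two distances, the forecaster argued that the empty orbital of the alkyne is biggest at the terminal carbon C3. The bond made at that carbon should therefore be the tighter one at the saddle point, and the contact at C1 was expected to stay longer. The forecaster assumed a strong release of energy along with the easy climb. From this it inferred that the saddle point should still look like the starting pair, with both new bonds long.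

Now to the calculation, beginning with the orbitals of the separate molecules. As for the two possible directions of electron flow, the gap from the HOMO of partner A to the LUMO of partner B at B3LYP-D3(BJ)/def2-SVP, 5.0 eV, is smaller than the gap from the HOMO of partner B to the LUMO of partner A at B3LYP-D3(BJ)/def2-SVP, 8.8 eV. A word on bookkeeping comes next: the bond orders are of Wiberg's kind, in the IAO basis and the charges are IAO charges, at B3LYP-D3(BJ)/def2-SVP. At the saddle point itself, partner A has given up 0.16 e of charge at the transition state.

The geometry is the next thing a bench chemist wants to picture. The optimised saddle point has C5-C3 at 2.51 Å at the transition state. For this contact, the forecast of 2.25 Å for C5-C3 was 0.26 Å too short. The other end of the ring shows C8-C1 at 2.58 Å. The forecast of 2.50 Å for C8-C1 was 0.08 Å too short, which counts as a hit. For scale, the finished ring has C5-C3 at 1.48 Å at the product end of the path and C8-C1 at 1.50 Å.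

How do the two new bonds compare in bond order? In those terms, the bond order of C5-C3 at the transition state, 0.19, and that of C8-C1, 0.15, are about the same. The triple bond of partner B is touched as well, with a C3-C1 bond order of 2.66 at the transition state.

Then the energies. The convention is this: what follows is electronic energy with zero-point energy at ωB97M-V/def2-TZVP on geometries from B3LYP-D3(BJ)/def2-SVP in the gas phase wherever nothing else is named, with each barrier counted from the complex of the two partners. The ring closure comes with a reaction energy in electronic energy with zero-point energy between the minima at the two ends of the path at ωB97M-V/def2-TZVP//B3LYP-D3(BJ)/def2-SVP in the gas phase that comes to -94.9 kcal/mol. The climb to the saddle point comes out as a barrier of 5.4 kcal/mol in electronic energy with zero-point energy above the complex of the two partners at ωB97M-V/def2-TZVP//B3LYP-D3(BJ)/def2-SVP in the gas phase. Against that value, the blind forecast of 7.0 kcal/mol for the barrier in electronic energy with zero-point energy above the complex of the two partners at ωB97M-V/def2-TZVP//B3LYP-D3(BJ)/def2-SVP in the gas phase was 1.6 kcal/mol too high, which counts as a hit.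

What remains is where the saddle point lies between the two ends of the path. Counted in bond order, on average the two forming bonds stand at 15% of their change in bond order at the transition state. On that question of position, the blind forecast that the transition state would be early holds: this is an early transition state.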